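How high is the barrier when these two molecules join, and how much does that number depend on the level of theory I pick?

Let us start with the drawings, `C[c:9]1o[c:2](C)[cH:1][cH:7]1` and `CC(=O)OC[CH:3]=[O:6]`. In the five-membered ring of the left-hand molecule, C9 and C2 each carry a methyl group and each stands next to the ring oxygen, while C1 and C7 each carry one hydrogen. In the other molecule, C3 is the aldehyde carbon, double-bonded to O6, and it bears the acetoxymethyl group. The whole step is drawn as `C[c:9]1o[c:2](C)[cH:1][cH:7]1.CC(=O)OC[CH:3]=[O:6]>>CC(=O)OC[C@@H:3]1[C@:9]2(C)O[C@@:2](C)([CH:1]=[CH:7]2)[O:6]1`. The step drawn here, read from left to right, is a hetero-Diels-Alder reaction of a diene with a heterodienophile. Two bonds form, C9-C3 and C2-O6. C3-O6 drops to a single bond, C9-C7 and C1-C2 each drop to a single bond, and C7-C1 rises to a double bond.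

The transition state is exo, and at it the reacting atoms form a ring of six atoms. The saddle point and the minima on both sides were optimised at B3LYP-D3(BJ)/def2-SVP, and every other level is a single point on those structures. How high is the barrier at each level? And what reaction energy goes with it?

What follows is electronic energy at B3LYP-D3(BJ)/def2-SVP in the gas phase, with each barrier counted from the separated molecules, wherever nothing else is named. For the saddle point as optimised, the calculation gives a barrier that comes to 20.7 kcal/mol in electronic energy above the separated molecules at B3LYP-D3(BJ)/def2-SVP in the gas phase. Changing the basis set brings a barrier that comes to 24.2 kcal/mol in electronic energy above the separated molecules at B3LYP-D3(BJ)/def2-TZVP//B3LYP-D3(BJ)/def2-SVP in the gas phase. Turning to a different functional, we meet a barrier that comes to 22.1 kcal/mol in electronic energy above the separated molecules at M06-2X/6-311+G(d,p)//B3LYP-D3(BJ)/def2-SVP in the gas phase. The remaining level yields a barrier that comes to 22.0 kcal/mol in electronic energy above the separated molecules at ωB97M-V/def2-TZVP//B3LYP-D3(BJ)/def2-SVP in the gas phase.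

Now the product side of the step. The optimised minima give a reaction energy that comes to 1.2 kcal/mol in electronic energy between the separate, relaxed molecules of the two sides at B3LYP-D3(BJ)/def2-SVP in the gas phase. The single point with the other basis set has a reaction energy that comes to 8.0 kcal/mol in electronic energy between the separate, relaxed molecules of the two sides at B3LYP-D3(BJ)/def2-TZVP//B3LYP-D3(BJ)/def2-SVP in the gas phase. Next stands a reaction energy that comes to -1.5 kcal/mol in electronic energy between the separate, relaxed molecules of the two sides at M06-2X/6-311+G(d,p)//B3LYP-D3(BJ)/def2-SVP in the gas phase, and the remaining level has a reaction energy that comes to -1.9 kcal/mol in electronic energy between the separate, relaxed molecules of the two sides at ωB97M-V/def2-TZVP//B3LYP-D3(BJ)/def2-SVP in the gas phase.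

Finally, you asked how much the level matters, so let us set each barrier against the one from the geometry's own level, in the same order. Going from B3LYP-D3(BJ)/def2-SVP to B3LYP-D3(BJ)/def2-TZVP//B3LYP-D3(BJ)/def2-SVP, in electronic energy in the gas phase, raises the barrier, counted from the separated molecules, by 3.5 kcal/mol. For the next level, going from B3LYP-D3(BJ)/def2-SVP to M06-2X/6-311+G(d,p)//B3LYP-D3(BJ)/def2-SVP, in electronic energy in the gas phase, raises the barrier, counted from the separated molecules, by 1.4 kcal/mol. And for the remaining one, going from B3LYP-D3(BJ)/def2-SVP to ωB97M-V/def2-TZVP//B3LYP-D3(BJ)/def2-SVP, in electronic energy in the gas phase, raises the barrier, counted from the separated molecules, by 1.3 kcal/mol.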